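Let us begin with what sits on the atoms that matter. `[cH:11]1[cH:5][n:2][n:1][cH:6][n:7]1` is a ring of six atoms, three of them nitrogen. Going round it we meet C11, C5, N2, N1, C6 and N7. C5 has a hydrogen, with C11 and N2 as neighbours; C6 has a hydrogen, with N1 and N7 as neighbours. In `[CH2:10]=[CH:3]C(=O)c1ccco1` the alkene ends in a methylene group at C10, and C3 next to it carries a hydrogen and the carbonyl group, which in turn holds a furan ring.

Now we lay `O=C(c1ccco1)[C@H:3]1[CH2:10][C@H:5]2[CH:11]=[N:7][C@@H:6]1[N:1]=[N:2]2` beside these two. C5-C10 forms and C6-C3 forms, and C10-C3 drops to a single bond. In the old ring, N2-N1 rises to a double bond and C11-N7 rises to a double bond. C5-N2, N1-C6, C11-C5 and C6-N7 each drop to a single bond. N1 and N2 now bridge C5 and C6.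

Before any numbers, let us hear what one would expect from these drawings. The forecaster expected both new bonds to form through a single transition state in one stage, with no intermediate on the way. It reasoned that the ring with its three nitrogens should be electron-poor. The forecaster thought the carbonyl group should pull density out of the alkene as well, which would leave a poor electronic match. It reasoned that two such partners should give a weak frontier interaction, and that the barrier should reflect this mismatch. The forecaster reasoned that the terminal carbon C10 should have the larger orbital coefficient on the alkene, while C3 should be stabilized by delocalization into the carbonyl group. It expected C5-C10 to run ahead of C6-C3. The forecaster judged that the transition state should lie near the middle of the path, since the step would cost the ring its delocalization and would gain two new bonds.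

Now we walk the path from the reactant end. One convention serves the whole walk: unless something else is named, an energy here is an electronic energy at B3LYP-D3(BJ)/def2-SVP in the gas phase, and a barrier is counted from the complex of the two partners. Bond orders are Wiberg bond orders in the IAO basis. Our opening stop looks at the two carbon pairs that must join. 2% into the stretch of the path in which the bonds change, the electronic energy at B3LYP-D3(BJ)/def2-SVP in the gas phase stands at 7.2 kcal/mol above the complex of the two partners; C5-C10 is 2.60 Å long (bond order 0.06), C6-C3 is 2.68 Å long (0.05).

Where on the path does the saddle point lie? The transition state comes at 52% of the stretch of the path in which the bonds change. And how far have the bond changes come there? The blind forecast that the transition state would be central holds: judged by how far the bond changes have come, the transition state is central.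

How high is that saddle point? The calculation gives a barrier of 19.8 kcal/mol in electronic energy above the complex of the two partners at B3LYP-D3(BJ)/def2-SVP in the gas phase. Beside that number stands a barrier of 21.7 kcal/mol in electronic energy above the complex of the two partners at ωB97M-V/def2-TZVP//B3LYP-D3(BJ)/def2-SVP in the gas phase. On the height, the blind forecast of 26.0 kcal/mol for the barrier in electronic energy above the complex of the two partners at B3LYP-D3(BJ)/def2-SVP in the gas phase came out 6.2 kcal/mol too high.

How many stages lie between the two ends? The blind forecast that the path would run in one stage holds: the path runs in one stage.

Do the two new bonds change together or one after the other? As to their sequence, the forecast that C5-C10 would change before C6-C3 along the path has the numbers leaning its way: they put C5-C10 ahead, though not by enough on every measure for a firm call.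

Our last stop is at the product end, where we look once more at the same two carbon pairs. 98% into the stretch of the path in which the bonds change, the electronic energy at B3LYP-D3(BJ)/def2-SVP in the gas phase stands at 3.8 kcal/mol below the complex of the two partners; C5-C10 is 1.60 Å long (bond order 0.92), C6-C3 is 1.73 Å long (0.83).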